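`[CH3:8][OH:1].COC(=O)c1ccc(/[CH:5]=[N:6]/C)cc1>>[CH2:8]=[O:1].COC(=O)c1ccc([CH2:5][NH:6]C)cc1`

`[CH3:8][OH:1].C/[CH:5]=[N:6]/C>>[CH2:8]=[O:1].C[CH2:5][NH:6]C`

Taken from left to right as drawn, each of the two reactions is an uncatalysed transfer of two hydrogens from an alcohol to an imine.

One group on C5 separates the two structures: the 4-(methoxycarbonyl)phenyl member carries a 4-(methoxycarbonyl)phenyl group there, and the methyl member carries a methyl group. On the left-hand side of each reaction stand two separate molecules, methanol and an imine with its C5-N6 double bond. On the right-hand side of each reaction stand formaldehyde and a secondary amine. The bond changes are alike in both members. H8 is bonded to C8 on the left-hand side and to C5 on the right-hand side, so H8-C8 breaks and H8-C5 forms. H1 is bonded to O1 on the left-hand side and to N6 on the right-hand side, so O1-H1 breaks and H1-N6 forms. C8-O1 rises to a double bond, which makes C8 the carbonyl carbon of formaldehyde, and C5-N6 drops to a single bond, which leaves C5 a saturated carbon. The changed group sits directly on C5, one of the atoms whose bonds change, on both sides of each reaction: on the left-hand side it is attached to the imine carbon, on the right-hand side to the carbon that carries H8. In the 4-(methoxycarbonyl)phenyl member a ring carbon is the atom bonded to C5, and the ester group lies further off, para to that carbon on the ring.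

One definition serves both members: right-hand side less left-hand side, taken between the separate, relaxed molecules of the two sides; two reaction energies within 1.0 kcal/mol of each other are too close to call; otherwise the more negative one is named as the lower; the reaction energies compared come from the single level B3LYP-D3(BJ)/def2-SVP, for the gas phase; the structures of reactants and products were optimised once, at B3LYP-D3(BJ)/def2-SVP, and their harmonic frequencies come from that level too; each free energy is that of ideal gases at 1 atm and 298.15 K.

In electronic energy, 2.6 kcal/mol is computed as the reaction energy of the 4-(methoxycarbonyl)phenyl member, 0.1 kcal/mol as that of the methyl member: the methyl member is lower in reaction energy by 2.5 kcal/mol.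

For the reaction energy in free energy the calculation returns 3.0 kcal/mol for the 4-(methoxycarbonyl)phenyl member and 1.0 kcal/mol for the methyl member; the methyl member's reaction energy is the lower of the two, by 2.0 kcal/mol.

The difference, the methyl member's reaction energy less the 4-(methoxycarbonyl)phenyl member's, is itself a reaction energy: that of a formal exchange, the methyl member's reaction run forwards and the 4-(methoxycarbonyl)phenyl member's run backwards.

The step from electronic energy to free energy changes the reaction energy of the 4-(methoxycarbonyl)phenyl member by +0.4 kcal/mol and that of the methyl member by +0.9 kcal/mol; the difference was -2.5 kcal/mol and becomes -2.0 kcal/mol: a change of 0.5 kcal/mol.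

The count for this class covers 136 pairs built from 126 reactions: the median sizes are 0.5 kcal/mol for the shift of a reaction energy and 0.3 kcal/mol for the change of a difference; in eight pairs out of ten the change stays at 0.7 kcal/mol or less; of 93 pairs with a lower member in electronic energy, that member is still the lower in free energy in 89, the other one in none, and the call is too close in 4; this pair was itself counted for the class.

For one more pair from the class, no correction is applied: the difference in electronic energy is taken over in free energy, and eight times out of ten that misses by 0.7 kcal/mol or less; the lower member stays the lower in 89 of 93 pairs that can be ranked; for a single reaction energy the median shift is 0.5 kcal/mol: above a difference's 0.3 kcal/mol, yet under twice that; whether the harmonic treatment is right in itself, these counts do not say.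

This pair's own difference changes by 0.5 kcal/mol between the two settings, within the rule's 0.7 kcal/mol; the methyl member stays the lower member, in electronic energy and in free energy.

How often such an estimate holds was counted on some computed cases of the class; for further cases it may hold less often.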